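I am looking at `F[C:4]1=[CH:3][CH:6]=[CH:9][C@H:7]1[SiH3:5]>>F[C@:4]1([SiH3:5])[CH:3]=[CH:6][CH:9]=[CH:7]1`: what has to happen here, and how high is the barrier to it?

Start with the bonds that have to be made and broken: Si5-C4 forms and Si5-C7 breaks. Those are the two bonds that appear and vanish, and the rest can be read from the ring. The reactant `F[C:4]1=[CH:3][CH:6]=[CH:9][C@H:7]1[SiH3:5]` is a five-membered carbon ring. C4 is double-bonded to C3, C6 is double-bonded to C9, and C7 links C9 back to C4. C4 carries the fluorine and no hydrogen. C7 carries the silyl group and one hydrogen, and it is the one ring carbon with four neighbours. C7 and C4 are directly bonded, so the silyl group moves from one ring carbon to its neighbour.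

Now follow the double bonds. With silicon on it, C4 has fluorine, silicon, C3 and C7 as neighbours, four in all, so it can keep no double bond, and C4-C3 drops to a single bond. C7, with silicon gone, has three neighbours, and C7-C9 rises to a double bond. C9 now has its double bond to C7, so C6-C9 drops to a single bond. That leaves C3 and C6 to pair up, and C3-C6 rises to a double bond. The fluorine stays on C4, C7 keeps its hydrogen, silicon keeps its three hydrogens, and C3, C6 and C9 keep one hydrogen each. The product `F[C:4]1([SiH3:5])[CH:3]=[CH:6][CH:9]=[CH:7]1` is again a five-membered ring with two double bonds, and its one ring carbon with four neighbours is C4, bearing both the fluorine and the silyl group. Six bonds change in the same step: one forms, one breaks, and four change order.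

How high is that step?

No structure was relaxed in a solvent: each number there rests on single points at the gas-phase geometries and is set against the gas phase; energies are electronic, at B3LYP-D3(BJ)/def2-SVP, the barrier counted from the minimum at the reactant end of the path; 0.5 kcal/mol or less counts as about the same. The calculation gives this step a barrier of 19.8 kcal/mol in the gas phase. In acetonitrile the conductor-like model leaves the barrier unchanged to the tenth of a kcal/mol and SMD lowers it by 0.1 kcal/mol: both count as about the same as in the gas phase. In toluene the conductor-like model leaves the barrier unchanged to the tenth of a kcal/mol and SMD leaves it unchanged to the tenth of a kcal/mol: both count as about the same as in the gas phase. Between the two solvents in the conductor-like model the barrier differs by 0.0 kcal/mol, which counts as about the same. By charge is meant the IAO charge. The labelled atoms are the ring carbons C3, C4, C6, C7 and C9 and the silicon Si5, and the bonds that change at them are Si5-C4, Si5-C7, C7-C9, C3-C6, C4-C3 and C6-C9. At the transition state the labelled atoms bear 0.16 e less charge, signs aside, than at the reactant end of the path. Of every 100 steps computed alike whose labelled atoms bear over 0.10 e less charge, signs aside, at the transition state, acetonitrile in the conductor-like model lowers the barrier in 31, leaves it about the same in 35 and raises it in 34: this step is one of the 35 with about the same barrier; in SMD acetonitrile leaves this step's barrier about the same.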